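On the left of `CC(C)C/[N:4]=[C:7](\C)[O:8][C:1](C)=O>>CC(C)C[N:4]([C:1](C)=O)[C:7](C)=[O:8]`, N4 bears an isobutyl group through its methylene end and is joined by a double bond to C7. C7 carries a methyl group and O8, and O8 links it to C1. C1 is the carbon of an acetyl group, with a methyl group and a doubly bonded oxygen of its own. The atoms N4, C7, O8 and C1 stand in a row in an open chain, and the reactant holds no ring. As drawn, from left to right, this step is a Mumm rearrangement.

One molecule goes in and one comes out, with the same atoms on both sides and no formal charge on any atom of either structure. No hydrogen changes its place. The acetyl group passes from oxygen to nitrogen, and N4 and O8 are both attached to C7, so the acetyl carbon C1 shifts between two neighbours of one central carbon. In the same step, N4-C1 forms and O8-C1 breaks. C7-O8 rises to a double bond, and C7-N4 drops to a single bond. The isobutyl group, both methyl groups and the doubly bonded oxygen on C1 are carried through unchanged. The product is an imide: N4 now bears three carbon groups, the isobutyl group and the two acyl carbons C1 and C7, and O8 is now the carbonyl oxygen of C7.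

Geometries from B3LYP-D3(BJ)/def2-SVP; on them electronic energies in the gas phase, barriers from the reactant at its lowest located minimum. Between M06-2X/def2-TZVP and ωB97M-V/def2-TZVP this step's barrier moves by -2.7 kcal/mol: from 22.5 kcal/mol to 19.8 kcal/mol. Its class, 110 steps computed alike, has a median of -2.6 kcal/mol for that change, with eight of ten from -2.9 kcal/mol to -2.1 kcal/mol: this step lies inside that span. For a next step of this class computed alike: add the class's median to the barrier at M06-2X/def2-TZVP and allow for 0.5 kcal/mol: in eight of ten or more of these steps the sum lay that near the barrier at ωB97M-V/def2-TZVP. For this step the sum is 19.9 kcal/mol and the barrier at ωB97M-V/def2-TZVP 19.8 kcal/mol: 0.1 kcal/mol apart, within the allowance; with nothing added the two barriers lie 2.7 kcal/mol apart; this step is one of the 110 steps counted.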